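In the nitrone `C/[N+:1]([O-:9])=[CH:3]/C1CC1`, N1 carries a methyl group and a formal positive charge, and its neighbour O9 carries the formal negative charge. N1 is doubly bonded to C3, and C3 bears one hydrogen and a cyclopropyl group. In the thiocarbonyl compound `C[CH:6]=[S:7]`, C6 bears one hydrogen and a methyl group and is doubly bonded to S7. The change as drawn is `C/[N+:1]([O-:9])=[CH:3]/C1CC1.C[CH:6]=[S:7]>>C[N:1]1[O:9][C@H:6](C)[S:7][C@H:3]1C1CC1`. The step drawn here, read from left to right, is a 1,3-dipolar cycloaddition of a nitrone to a thiocarbonyl group.

Two bonds form, C3-S7 and O9-C6. Each joins an atom of the nitrone to an atom of the thiocarbonyl compound. In the drawing, C3-N1 drops to a single bond, and S7-C6 drops to a single bond as well. The drawn product holds a five-membered ring with oxygen, nitrogen and sulfur in it. It carries no formal charge on N1 or O9, and C3 and C6 are stereocentres. The three-membered ring of the cyclopropyl group takes no part in the drawn bond changes, and neither methyl group does.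

The path runs in one stage. The shape of the transition state is endo: the methyl group on C6 points to the side of the dipole's middle atom, N1. The charges are IAO charges and the bond orders are of Wiberg's kind, in the IAO basis. Here the level is B3LYP-D3(BJ)/def2-SVP in the gas phase, energies are told in electronic energy and a barrier is measured from the complex of the two partners, save where something else is named.

Two pairs of atoms carry the account of this path, C3 with S7 and O9 with C6. At 1% of the stretch of the path in which the bonds change, the electronic energy at B3LYP-D3(BJ)/def2-SVP in the gas phase is 0.5 kcal/mol above the complex of the two partners, with C3-S7 at 3.07 Å (bond order 0.05), O9-C6 at 2.48 Å (0.11).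

Where does the transition state lie? 47% of the stretch of the path in which the bonds change lies before the transition state. How far have the bond changes come there? Judged by how far the bond changes have come at the transition state, 35% on average (under 40% early, over 60% late), the transition state is early; the per cent of the stretch says where it lies on the way, which is another measure. How high does the path climb? The calculation finds a barrier of 3.6 kcal/mol in electronic energy above the complex of the two partners at B3LYP-D3(BJ)/def2-SVP in the gas phase. Beside it stands a barrier of 4.6 kcal/mol in electronic energy above the complex of the two partners at ωB97M-V/def2-TZVP//B3LYP-D3(BJ)/def2-SVP in the gas phase.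

C3-S7 and O9-C6 are again the bonds to look at: at 50% of the stretch of the path in which the bonds change, the electronic energy at B3LYP-D3(BJ)/def2-SVP in the gas phase is 3.5 kcal/mol above the complex of the two partners, with C3-S7 at 2.58 Å (bond order 0.30), O9-C6 at 1.91 Å (0.47). The point at 50% of that stretch is not the path's end: its energy stands 19.0 kcal/mol above the minimum at the product end of the path. The step has a reaction energy of -15.5 kcal/mol in electronic energy between the minima at the two ends of the path at B3LYP-D3(BJ)/def2-SVP in the gas phase.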